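Question: for the step `[H]/N=[CH:9]/[CH2:1][CH2:7][O:4]N>>[CH2:7]=[CH2:1].[H]/N=[CH:9]/[O:4]N`, how high is the barrier, how long are the changing bonds at the saddle point, and where does the transition state lie?

The forecaster could see the drawn structures, the list of bonds that change, and the level and medium of the calculation; no computed number was available to it. The drawn structures give this. In the reactant `[H]/N=[CH:9]/[CH2:1][CH2:7][O:4]N`, the atoms C9, C1, C7 and O4 stand in a chain, C9 is the carbon of the imine group, and O4 bears an amino group. In the products, C7 and C1 make up `[CH2:7]=[CH2:1]`, while C9 and O4 are bonded to each other in `[H]/N=[CH:9]/[O:4]N`. Between the two pictures, C9-O4 forms, C1-C9 breaks, C7-O4 breaks, and C7-C1 rises to a double bond. At the transition state the four reacting atoms form a ring of four atoms.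

The forecaster reasoned that an exchange of sigma bonds around four centres has no favourable cyclic orbital arrangement, so the barrier should be high. It thought that the imine pi system on C9 could take up some density from O4, and that this would temper the barrier only slightly. The forecaster judged the two methylene carbons to be unactivated, mistakenly in the case of C1, which is α to the imine group. The forecaster held that the amino group on O4 would help bonding to C9, but that it would keep C7-O4 from being a good leaving bond. The forecaster pictured a symmetric pattern of breaking and forming in a tight ring, and it expected a central transition state. In that ring it expected C1-C9 to be much stretched, and it expected C9-O4 to be still long.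

Now the calculation, geometry to begin with. The saddle point shows C9-O4 at 1.64 Å and C1-C9 at 1.79 Å and C7-O4 at 1.97 Å at the transition state. For what comes next, by bond order is meant the Wiberg bond order in the IAO basis, by charge the IAO charge, at B3LYP-D3(BJ)/def2-SVP on the data set's geometries. The ring at the saddle point has a C9-O4 bond order of 0.62 at the transition state, a C1-C9 bond order of 0.62 and a C7-O4 bond order of 0.39. The bond between the two methylene carbons shows a C7-C1 bond order of 1.30. On how far each has come: C9-O4 stands at 58% of its change in bond order, and C1-C9 stands at 38% of its change in bond order. For the second breaking bond, C7-O4 stands at 59% of its change in bond order. Over the ring, on average the three forming and breaking bonds stand at 52% of their change in bond order. The charges the calculation gives are 0.19 e on C9 and -0.30 e on O4.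

The remaining question is one of energy, and here barriers are counted from the reactant as the data set optimised it on its own; unless something else is named they are given in electronic energy, in the gas phase, at B3LYP-D3/TZVP. The energies are the RGD1 data set's own, at B3LYP-D3/TZVP; the set assigned the saddle point to this reaction with a trained classifier and reports no path followed from it at a DFT level; bond orders and charges are ours, at B3LYP-D3(BJ)/def2-SVP on the data set's geometries. For the forward step the calculation gives a barrier of 69.5 kcal/mol in electronic energy at B3LYP-D3/TZVP in the gas phase (above the reactant as the data set optimised it on its own). Between the two sides it gives a reaction energy of 13.5 kcal/mol in electronic energy at B3LYP-D3/TZVP in the gas phase (between the molecules of the two sides, each as the data set optimised it on its own). For the back reaction it gives a 56.1 kcal/mol reverse barrier in electronic energy at B3LYP-D3/TZVP in the gas phase (above the separate products, each as the data set optimised it on its own).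

The verdicts, item by item. On the position of the saddle point: the blind forecast that the transition state would be central holds: the transition state is central. On the forming bond: the blind forecast of 1.90 Å for C9-O4 at the transition state came out 0.26 Å too long. On the breaking carbon-carbon bond: the forecast of 2.10 Å for C1-C9 came out 0.31 Å too long. On the height: the blind forecast of 65.0 kcal/mol for the barrier in electronic energy at B3LYP-D3/TZVP in the gas phase (above the reactant as the data set optimised it on its own) came out 4.5 kcal/mol too low.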